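Put yourself in the forecaster's seat: nothing before you but the drawn reactant `C[Si](C)(C)/[CH:1]=[CH:5]/[O:7][CH2:2]/[CH:9]=[CH:8]/C` and the drawn product `C[Si](C)(C)[C@H:1]([C@@H:8](C)[CH:9]=[CH2:2])[CH:5]=[O:7]`. The forecaster thought at once of an allyl vinyl ether that would rearrange to an unsaturated aldehyde through a ring of six reacting atoms.

What can you read off the drawing yourself? C1 carries the trimethylsilyl group and C8 carries a methyl group. C1-C8 forms. O7-C2 breaks. C5-O7 rises to a double bond, and so the oxygen ends up in an aldehyde group. C2-C9 rises to a double bond as well. C1-C5 drops to a single bond, and C9-C8 drops to a single bond. The six atoms C1, C5, O7, C2, C9 and C8 make up the ring at the transition state, and its shape is a chair.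

How did the forecaster get from there to a barrier? The forecaster reasoned that neither substituent would do much to support a separation of charge. It reasoned that the barrier should therefore stay in the range of a neutral, uncatalysed rearrangement of this kind. The forecaster thought that two substituted ends meeting each other might push the value slightly above that of the unsubstituted parent.

And the geometry? The forecaster expected one joint reorganisation of the bonds in which the ether bond would be further along than the new carbon-carbon bond. It reasoned that the two substituted ends would approach each other reluctantly, so that the new bond should be somewhat stretched at the saddle point compared with the parent case. The forecaster judged that the transition state would look neither like the reactant nor like the product, and its guess was central.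

Now you turn to the calculation, and you start with the geometry. Take the new carbon-carbon bond. The optimised saddle point has a C1-C8 distance of 2.39 Å at the transition state, and this bond ends as a C1-C8 distance of 1.55 Å at the product end of the path. The blind forecast of 2.30 Å for C1-C8 at the transition state was 0.09 Å too short, which counts as a hit.

What about the ether bond? It starts from an O7-C2 distance of 1.43 Å at the reactant end of the path, and at the saddle point you find an O7-C2 distance of 1.99 Å at the transition state. On this second length, the forecast of 1.95 Å for O7-C2 was 0.04 Å too short, which counts as a hit.

Lengths tell you where the atoms are; for the state of the bonds you need another measure. A word on definitions: bond orders are Wiberg bond orders in the IAO basis and charges are IAO charges, at B3LYP-D3(BJ)/def2-SVP. By that measure the saddle point shows a bond order of 0.31 for C1-C8 at the transition state and a bond order of 0.37 for O7-C2. How far has each bond come? C1-C8 has made 31% of its change in bond order, and O7-C2 has made 60% of its change in bond order. The four bonds of the ring that only change their order can be checked as well: there is a bond order of 1.44 for C5-O7 and a bond order of 1.44 for C2-C9, and beside them a bond order of 1.47 for C1-C5 and a bond order of 1.48 for C9-C8. For the two bonds that form and break you can also ask for a mean: on average the two forming and breaking bonds stand at 46% of their change in bond order. That brings you to the place of the transition state along the path. The blind forecast that the transition state would be central holds: the transition state is central.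

The energies remain. You need the convention before any value: barriers are counted from the minimum at the reactant end of the path; unless something else is named they are given in electronic energy, in the gas phase, at ωB97M-V/def2-TZVP//B3LYP-D3(BJ)/def2-SVP. Between its two ends the step has a -13.8 kcal/mol reaction energy in electronic energy between the minima at the two ends of the path at ωB97M-V/def2-TZVP//B3LYP-D3(BJ)/def2-SVP in the gas phase. How high is the climb to the chair? The same saddle point was evaluated with several functionals, and you can take two of them for a look. One of them yields a barrier of 27.7 kcal/mol in electronic energy above the minimum at the reactant end of the path at B3LYP-D3(BJ)/def2-SVP in the gas phase. Another yields a barrier of 30.3 kcal/mol in electronic energy above the minimum at the reactant end of the path at PBE0-D3(BJ)/def2-TZVP//B3LYP-D3(BJ)/def2-SVP in the gas phase. A third functional returns a barrier of 33.8 kcal/mol in electronic energy above the minimum at the reactant end of the path at ωB97M-V/def2-TZVP//B3LYP-D3(BJ)/def2-SVP in the gas phase. The blind forecast of 27.0 kcal/mol for the barrier in electronic energy above the minimum at the reactant end of the path at ωB97M-V/def2-TZVP//B3LYP-D3(BJ)/def2-SVP in the gas phase was 6.8 kcal/mol too low.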